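Start with the groups at the reacting atoms, as you can read them from the drawing: `F[C:3]1=[C:1](c2ccccc2)[O:10][C:6](=[O:9])[C:4]1=[O:2]>>[O+:9]#[C-:6].F[C:3]([C:1](c1ccccc1)=[O:10])=[C:4]=[O:2]`. On the left, C3 carries a fluorine atom, C1 carries a phenyl ring, C6 carries the doubly bonded oxygen O9, and C4 carries the doubly bonded oxygen O2. The step drawn here, read from left to right, is a loss of carbon monoxide from a furan-2,3-dione to an alpha-oxoketene. What is on the left side? One molecule, a five-membered ring of C1, C3, C4, C6 and O10, with O10 as its ring oxygen between C1 and C6. What stands on the right? Two molecules: carbon monoxide, made of C6 and O9, and the open-chain ketene, with C3 between C1 and C4. Which bonds are gone? O10-C6 breaks, and C6-C4 breaks. Does any pair of atoms bond that was apart on the left? No: each bonded pair on the right is already bonded in the ring. The new feature on the right lies in the drawn bond orders. O10-C1 rises to a double bond, which makes C1 a ketone carbon. C3-C1 drops to a single bond. C4-C3 rises to a double bond, and this gives the ketene unit of C3, C4 and O2. C6-O9 rises to a triple bond.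

One set of geometries, optimised at B3LYP-D3(BJ)/def2-SVP, serves both levels; all energies are electronic energies in the gas phase; each reaction energy is taken between the separate, relaxed molecules of the two sides. For this step the calculation gives a reaction energy of 31.6 kcal/mol at B3LYP-D3(BJ)/def2-SVP and of 25.6 kcal/mol at B3LYP-D3(BJ)/def2-TZVP, a shift of -6.0 kcal/mol. Over 350 counted steps of this class, the median shift is -6.6 kcal/mol, with eight of ten between -7.7 kcal/mol and -6.1 kcal/mol; among those counted, this step lies over that span. As to a further step of the class, take 6.6 kcal/mol off its reaction energy at B3LYP-D3(BJ)/def2-SVP to estimate the one at B3LYP-D3(BJ)/def2-TZVP, usually to within 1.1 kcal/mol, that span's farthest reach from its median; it is the shift's spread that the margin measures: how near either level comes to the true value is another matter. Worked on this step, 31.6 kcal/mol less 6.6 kcal/mol makes 25.0 kcal/mol; the calculation at B3LYP-D3(BJ)/def2-TZVP has 25.6 kcal/mol, 0.6 kcal/mol away, inside the margin; since the margin is the span's longer side, a step beyond the end nearer the median can still lie inside it.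

How often such an estimate holds was counted on some computed cases of the class; for further cases it may hold less often.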